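`O=[C:2]=[CH2:8].COC[C:4]#[CH:3]>>COC[C:4]1=[CH:3][CH2:8][C:2]1=O`

`O=[C:2]=[CH2:8].N#C[C:4]#[CH:3]>>N#C[C:4]1=[CH:3][CH2:8][C:2]1=O`

The two reactions drawn here belong to one class: read from left to right, each is a [2+2] cycloaddition of a ketene with an alkyne to a cyclobutenone.

One group separates the two drawings: the methoxymethyl member carries a methoxymethyl group on C4 of its alkyne, and the cyano member carries a cyano group on that atom. The ketene is the same molecule in both reactions, with C2 as its carbonyl carbon and C8 as its methylene end. In each alkyne a triple bond joins C4 to C3, and C3 bears a hydrogen. Both reactions form two bonds, C8-C3 and C2-C4, and no bond breaks. C8-C2, double in the ketene, drops to a single bond. C4-C3, triple in the alkyne, is drawn double in the product. The changed group thus stands directly on a reacting atom, C4, which gains a bond to C2. Each product is a cyclobutenone, a four-membered ring ketone.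

Two barriers that lie 1.0 kcal/mol or less apart count as too close to call; the level B3LYP-D3(BJ)/def2-SVP and the gas phase apply to every barrier here; either member's barrier starts from the separated molecules; both kinds of energy are computed on one set of geometries, optimised at B3LYP-D3(BJ)/def2-SVP, with the harmonic frequencies from there; the free energies are for 298.15 K, each molecule taken as an ideal gas at 1 atm; two freely moving molecules have become one body at the saddle point, which trades translation and rotation for vibration, and the free energy counts this trade where the electronic energy does not.

In electronic energy the barrier is 23.4 kcal/mol for the methoxymethyl member and 30.6 kcal/mol for the cyano member: the methoxymethyl member has the lower barrier, by 7.2 kcal/mol.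

The methoxymethyl member's barrier stands at 36.1 kcal/mol and the cyano member's at 41.3 kcal/mol in free energy: the methoxymethyl member has the lower barrier, by 5.2 kcal/mol.

Going from electronic energy to free energy, the barrier of the methoxymethyl member moves by +12.7 kcal/mol, that of the cyano member by +10.7 kcal/mol; the gap, the cyano member's barrier less the methoxymethyl member's, goes from +7.2 kcal/mol to +5.2 kcal/mol: a move of 2.0 kcal/mol.

For the 60 pairs counted in this class, which 53 reactions make up, the median size of a barrier's move is 11.6 kcal/mol, that of a gap's move 0.9 kcal/mol; 1.9 kcal/mol or less is the move of eight gaps in ten; 50 of the pairs have a gap that is called in electronic energy: in free energy the order is kept in 44 of these, turned round in none and too close to call in 6; this pair is among those counted.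

Should a further pair of this class come up, carry the gap over from electronic energy to free energy unchanged and allow 1.9 kcal/mol, which covers eight cases of ten; a single barrier is another matter: its median move, 11.6 kcal/mol, is at least twice the gap's, 0.9 kcal/mol; the 1.9 kcal/mol comes from the spread of the gaps' moves and says nothing of the error of the harmonic treatment.

With 2.0 kcal/mol, the move of this pair's gap lies beyond the allowance of 1.9 kcal/mol; and the order stands: the lower barrier is the methoxymethyl member's in electronic energy and in free energy.

How often such an estimate holds was counted on some computed cases of the class; for further cases it may hold less often.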